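Look at the drawing with me, `F[C@H:2]([CH2:7][CH:1]=[CH2:6])[C:5](c1ccccc1)=[CH2:8]>>F/[CH:2]=[C:5](/c1ccccc1)[CH2:8][CH2:6][CH:1]=[CH2:7]`, and start with the groups. C2 carries the fluorine, and its neighbour C5 carries the phenyl group. C5 also holds the double bond to the methylene end C8. On the other side, C2 is joined to C7, C7 is joined to C1, and C1 holds the double bond to the methylene end C6.

Which bonds must change? C6-C8 forms and C7-C2 breaks. Meanwhile C1-C7 rises to a double bond, C2-C5 rises to a double bond, C6-C1 drops to a single bond and C5-C8 drops to a single bond. As drawn, from left to right, this step is a Cope rearrangement. The reacting atoms form a ring of six atoms. At the saddle point they lie roughly as in the boat form of cyclohexane.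

What barrier should you look for? The forecaster reasoned that the phenyl group on C5 would stabilise the transition state. It expected the fluorine on C2 to weaken the breaking bond through its inductive pull. The forecaster assumed that both groups would take something off the barrier of the unsubstituted parent on a boat path. And the energy of the whole step? The forecaster judged that the gain in alkene substitution and extended conjugation would outweigh the preference of fluorine for saturated carbon, but it was mistaken about the conjugation, since the phenyl group is conjugated with one double bond in reactant and product alike. It expected the step to run downhill.

So how high is the climb? Energies are given in electronic energy at ωB97M-V/def2-TZVP//B3LYP-D3(BJ)/def2-SVP in the gas phase and a barrier is counted from the reactant at its lowest located minimum, unless something else is named. On that footing the calculation gives a barrier of 45.0 kcal/mol in electronic energy above the reactant at its lowest located minimum at ωB97M-V/def2-TZVP//B3LYP-D3(BJ)/def2-SVP in the gas phase. As to this climb, the blind forecast of 37.0 kcal/mol for the barrier in electronic energy above the reactant at its lowest located minimum at ωB97M-V/def2-TZVP//B3LYP-D3(BJ)/def2-SVP in the gas phase came out 8.0 kcal/mol too low.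

From where else can you count? The minimum at the reactant end of the path is a starting point of its own, and from it you get a barrier of 43.1 kcal/mol in electronic energy above the minimum at the reactant end of the path at ωB97M-V/def2-TZVP//B3LYP-D3(BJ)/def2-SVP in the gas phase.

Now turn to the level of theory. Keeping the structures of the saddle point and of the minima on both sides as B3LYP-D3(BJ)/def2-SVP gave them, the barrier in electronic energy above the reactant at its lowest located minimum in the gas phase is 37.8 kcal/mol at B3LYP-D3(BJ)/def2-SVP, 42.1 kcal/mol at B3LYP/6-31G(d), 39.8 kcal/mol at PBE0-D3(BJ)/def2-SVP, 45.2 kcal/mol at ωB97X-D/6-311+G(d,p) and 45.0 kcal/mol at ωB97M-V/def2-TZVP. Take the shifts one at a time. With B3LYP-D3(BJ)/def2-SVP as the reference, B3LYP/6-31G(d)//B3LYP-D3(BJ)/def2-SVP gives a barrier, counted from the reactant at its lowest located minimum, that is 4.3 kcal/mol higher, in electronic energy in the gas phase. Next, with B3LYP-D3(BJ)/def2-SVP as the reference, PBE0-D3(BJ)/def2-SVP//B3LYP-D3(BJ)/def2-SVP gives a barrier, counted from the reactant at its lowest located minimum, that is 2.0 kcal/mol higher, in electronic energy in the gas phase. Finally, with B3LYP-D3(BJ)/def2-SVP as the reference, ωB97X-D/6-311+G(d,p)//B3LYP-D3(BJ)/def2-SVP gives a barrier, counted from the reactant at its lowest located minimum, that is 7.4 kcal/mol higher, in electronic energy in the gas phase.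

And a continuum around the molecule? For toluene, at B3LYP-D3(BJ)/def2-SVP, in electronic energy, a conductor-like polarizable continuum model of toluene in place of the gas phase moves the barrier, counted from the reactant at its lowest located minimum, by 0.1 kcal/mol: the two values count as about the same. Again for toluene, at B3LYP-D3(BJ)/def2-SVP, in electronic energy, the SMD (solvation model based on density) continuum model of toluene in place of the gas phase moves the barrier, counted from the reactant at its lowest located minimum, by 0.1 kcal/mol: the two values count as about the same. For acetonitrile, at B3LYP-D3(BJ)/def2-SVP, in electronic energy, a conductor-like polarizable continuum model of acetonitrile in place of the gas phase moves the barrier, counted from the reactant at its lowest located minimum, by 0.2 kcal/mol: the two values count as about the same. Again for acetonitrile, at B3LYP-D3(BJ)/def2-SVP, in electronic energy, the SMD (solvation model based on density) continuum model of acetonitrile in place of the gas phase moves the barrier, counted from the reactant at its lowest located minimum, by 0.1 kcal/mol: the two values count as about the same.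

Where does the step lead? This step has a reaction energy of -0.3 kcal/mol in electronic energy between the minima at the two ends of the path at B3LYP-D3(BJ)/def2-SVP in the gas phase. It also has a reaction energy of 0.6 kcal/mol in electronic energy between the minima at the two ends of the path at ωB97M-V/def2-TZVP//B3LYP-D3(BJ)/def2-SVP in the gas phase. It ends with a reaction energy of 1.5 kcal/mol in electronic energy between the reactant and the product, each at its lowest located minimum at ωB97M-V/def2-TZVP//B3LYP-D3(BJ)/def2-SVP in the gas phase. The blind forecast of -6.0 kcal/mol for the reaction energy in electronic energy between the reactant and the product, each at its lowest located minimum at ωB97M-V/def2-TZVP//B3LYP-D3(BJ)/def2-SVP in the gas phase came out 7.5 kcal/mol too low.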